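Here is the molecule you asked about: `O=C1[C@@H](NS(=O)(=O)c2ccc3cc(Cl)ccc3c2)CCCN1[CH2:5][C:3](=[O:2])[N:6]1[CH2:1][C@H](c2cccnc2)C[CH2:4]1`. The origin of geometries and energies is OrbMol v2, a neural network potential. You asked what moves in it and what that costs, and we can walk there from the far end. Start at the naphthalene with its chlorine. A sulfonyl group links it to a nitrogen bearing hydrogen, and that nitrogen sits on the ring carbon beside the carbonyl of a piperidinone. The ring nitrogen of the piperidinone carries C5, a methylene group, and C5 leads on to C3, the carbonyl carbon holding O2. C3 is bonded to N6, the nitrogen of a pyrrolidine ring. C1 and C4 are the ring carbons on either side of N6, and a pyridine ring hangs from the carbon next to C1. We have reached the moving part. What happens here is a turn about the carbon-nitrogen bond in a tertiary amide. The drawing leaves several questions open. Which ring carbon lies beside O2 at each end? Which way do the ring carbons lean on the way round? Does C3-N6 stretch, and does N6 stay flat? What happens to C3-O2 and C3-C5? How tall is the barrier, and where does the journey end?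

Begin with the swap. C1 and C4 trade places: C1 is on the side of O2 in the form it leaves, C4 in the form it reaches. At the transition state both groups on N6 lean toward O2, one on each face of the carbonyl plane. Now read the angles. The torsion angle O2-C3-N6-C4 reads 61° in the transition state, against about -170° in the form it leaves and about 0° in the form it reaches. In the form it leaves the dihedral angle O2-C3-N6-C1 is about -10°, at the saddle point -55°, in the form it reaches about -175°. Then come the axis and its nitrogen. At the transition state C3-N6 comes to 1.43 Å; it is 1.35 Å in the form it leaves and 1.35 Å in the form it reaches. The total of the bond angles around N6 moves from 358° through about 330° at the saddle to 360°. Just one of the two paths over the top was computed. Last, look at the carbonyl carbon's other bonds. At the transition state C3-C5 reads 1.51 Å; it is 1.53 Å in the form it leaves and 1.53 Å in the form it reaches. C3-O2 measures 1.20 Å at the transition state, against 1.22 Å in the form it leaves and 1.22 Å in the form it reaches. OrbMol v2 aims to copy ωB97M-V with def2-TZVPD. Now for the energies. The scale is gas-phase electronic energy, from the first minimum. The turn needs an 18.7 kcal/mol barrier. The path began from a single starting conformer. The second minimum sits 2.4 kcal/mol above the first, and the account ends with 16.3 kcal/mol for the reverse step.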